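`C=CC[N+:7](=[CH2:9])[O-:1].NC(=O)[CH:8]=[CH2:6]`

Question: how far along its path does the saddle point of the step below lie, how does that position go with the reaction energy, and does this step go with its class?

The ring of atoms in which the bonds change is made of O1, N7, C9, C6 and C8, labelled in the reaction as drawn: `C=CC[N+:7](=[CH2:9])[O-:1].NC(=O)[CH:8]=[CH2:6]>>C=CC[N:7]1[CH2:9][CH2:6][C@H:8](C(N)=O)[O:1]1`. As drawn, from left to right, this step is a 1,3-dipolar cycloaddition of a nitrone to an alkene.

The left side holds two molecules. One is the nitrone. In it N7 carries a formal positive charge and O1 a formal negative charge, and N7 is joined to O1 by a single bond and to C9 by a double bond. Three groups stand on N7: the oxygen O1, the methylene carbon C9 and an allyl group. C9 bears two hydrogens and no other substituent. The allyl group ends in a carbon-carbon double bond of its own, which holds no labelled atom and is drawn unchanged in the product.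

The other molecule is the alkene. C6 is a methylene end with two hydrogens. C8 bears one hydrogen and the carboxamide group, whose carbonyl carbon is bonded directly to C8, and whose nitrogen carries two hydrogens. The amide group therefore stands on one alkene carbon only, and the other alkene carbon has no substituent.

The two molecules join at both ends of each reacting unit. C9-C6 forms as a new bond, linking the methylene end of the nitrone to the methylene end of the alkene. O1-C8 forms as a new bond, linking the oxygen of the nitrone to the alkene carbon that bears the amide group. Two bonds form, and no bond is drawn as broken. C9-N7 drops to a single bond, and C6-C8 drops to a single bond.

The product is a neutral ring made of N7, C9, C6, C8 and O1, with no formal charge left on N7 or O1. N7 keeps the allyl group. C8 keeps the carboxamide group and its one hydrogen, and it is drawn as a stereocentre. C9 and C6 stand side by side in the ring as two methylene groups.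

At the saddle point the five reacting atoms form a ring, and the shape there is endo, with the amide carbonyl group s-cis to the reacting C6-C8 double bond. The path runs from this saddle point down to both ends, the two partners on one side and the product on the other.

At B3LYP-D3(BJ)/def2-SVP in the gas phase: electronic energies, counted from the complex of the two partners; a bond's progress is the share made of its change in Wiberg bond order between the path's two ends. 10.3 kcal/mol up to the saddle point, -22.6 kcal/mol from end to end of the path. The saddle point in numbers: C9-C6 2.03 Å (bond order 0.49) and O1-C8 2.24 Å (bond order 0.28). At the saddle point the two forming bonds have come 38% of their way on the mean; its class, 415 steps computed alike, has a median of 39%, with eight of ten from 30% to 42%: this step lies inside that span. Cut in two at their median reaction energy, -20.9 kcal/mol, these steps part so: the more downhill half has its saddle points at a median of 37%, the other half at 41%: in this class the bonds have come less far at the saddle points of the more downhill steps; this step is of the more downhill half. Over 87 classes computed alike the classes' saddle points lie at a median of 27% in the most downhill third of the classes, by their median reaction energies (-107.9 kcal/mol to -31.5 kcal/mol), of 39% in the middle third and of 51% in the third at the uphill end (-9.5 kcal/mol to +39.7 kcal/mol); this step's class, at -20.9 kcal/mol, stands in the middle third; for related steps textbooks know this direction, the more downhill the earlier the saddle point, as the Hammond postulate.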